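First look at the drawing: `c1ccc(-c2cn[c:4]([N:5]=[N+:9]=[N-:7])[n:3]c2)nc1>>c1ccc(-c2cn[c:4]3[n:5][n:9][n:7][n:3]3c2)nc1`.

The forecaster thought of the open azide chain curling round onto the ring nitrogen beside it. The step drawn here, read from left to right, is an azide-tetrazole ring closure.

The drawing can be read atom by atom. The chain starts at N5 on C4, runs through N9 and ends at N7, with a formal plus charge on N9 and a formal minus charge on N7. C4 is also bonded to N3, one of the two nitrogens of the six-membered ring. A pyridyl group sits across that ring from C4. Only one bond forms, N3-N7. The drawn product then carries a five-membered ring fused to the six-membered ring.

The forecaster pictured the lone pair of N3 reaching toward N7 on a bending azide chain. It reasoned that N3 would be a weak donor, since the ring would already be poor in electrons and the pyridyl group would draw off a little more. The closure should not be fast on that count. The forecaster expected some help from the other end, with N7 a better electron acceptor next to this ring than at the end of an alkyl azide. It thought the main cost would lie in bending the azide and in locking N7 on the same side as N3, with some delocalization lost along the way. The forecaster inferred a barrier from these costs. The forecaster judged the two sides to be of similar stability, and it reasoned that the transition state should then sit midway along the path. It expected N3-N7 to be still well stretched at that point.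

Now the calculation takes over. What follows is free energy (harmonic, 1 M) at ωB97M-V/def2-TZVP on geometries from B3LYP-D3(BJ)/def2-SVP in the gas phase wherever nothing else is named, with each barrier counted from the reactant at its lowest located minimum.

Two continuum treatments of the surroundings come up ahead of the height itself. Going from the gas phase to the SMD (solvation model based on density) continuum model of acetonitrile at B3LYP-D3(BJ)/def2-SVP, in electronic energy, lowers the barrier, counted from the reactant at its lowest located minimum, by 2.4 kcal/mol. Going from the gas phase to the SMD (solvation model based on density) continuum model of toluene at B3LYP-D3(BJ)/def2-SVP, in electronic energy, lowers the barrier, counted from the reactant at its lowest located minimum, by 1.5 kcal/mol.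

How high is the climb? The barrier in free energy (harmonic, 1 M) above the reactant at its lowest located minimum in the gas phase, always with the saddle point and the minima on both sides as optimised at B3LYP-D3(BJ)/def2-SVP, comes to 24.9 kcal/mol at B3LYP-D3(BJ)/def2-SVP, 26.8 kcal/mol at M06-2X/6-311+G(d,p), 25.5 kcal/mol at M06-2X/6-31G(d), 25.3 kcal/mol at ωB97X-D/6-311+G(d,p) and 24.3 kcal/mol at ωB97M-V/def2-TZVP. The blind forecast of 21.0 kcal/mol for the barrier in free energy (harmonic, 1 M) above the reactant at its lowest located minimum at ωB97M-V/def2-TZVP//B3LYP-D3(BJ)/def2-SVP in the gas phase lies 3.3 kcal/mol under the calculated value.

Between the two ends of the step, the calculation places a reaction energy in free energy (harmonic, 1 M) between the separate, relaxed molecules of the two sides at ωB97M-V/def2-TZVP//B3LYP-D3(BJ)/def2-SVP in the gas phase that comes to 2.6 kcal/mol. As for the route, the path runs in one stage.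

What does the top of the climb look like? The optimised structure has an N3-N7 distance of 1.95 Å at the transition state. The forecast of 2.00 Å for N3-N7 is 0.05 Å longer than the calculated value and counts as a hit. The other reference point for this pair of atoms is an N3-N7 distance of 1.35 Å at the product end of the path.

For what comes next, charges are IAO charges and bond orders are Wiberg bond orders in the IAO basis, at B3LYP-D3(BJ)/def2-SVP.

On the ring side of the new contact, the computed values are N3 with a charge of -0.33 e at the reactant end of the path and N3 with a charge of -0.19 e at the transition state. The chain end shows N7 with a charge of -0.12 e at the reactant end of the path and N7 with a charge of -0.06 e at the transition state.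

How far have the bonds come? Of those that change, the optimised geometry has N3-N7 with a bond order of 0.47, C4-N5 with a bond order of 1.22 and N9-N7 with a bond order of 2.08. N3-N7 has covered 38% of the way to its product bond order. The blind forecast that the transition state would be central does not hold: the saddle point is early.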